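Notes to self on a four-centre exchange. What the forecaster could see: the structures, the list of bonds that change, the level and the medium. What it could not see: any number from the calculation.

The structures as drawn. The reactant is `C=[C:3](C)[C:2](C)(C)C[C:7](=O)[NH2:5]`. C2 is the quaternary carbon with two methyl groups. On one side it is bonded to C3, the substituted carbon of the alkene. On the other side a methylene group links it to C7, the carbonyl carbon, which carries the amino nitrogen N5. The products are `C[C:2]1(C)C[C:7]1=O`, a three-membered ring ketone, and `C=[C:3](C)[NH2:5]`, in which N5 sits on C3. Two bonds break and two bonds form. C2-C3 breaks and C7-N5 breaks. C2-C7 forms and closes the small ring. C3-N5 forms and hands the amino group over to the alkene fragment. No hydrogen moves. The reacting atoms C2, C3, N5 and C7 make a ring of four atoms at the transition state.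

Now the forecast, retold briefly. The forecaster reasoned that nothing eases such an exchange electronically. It reasoned that the nitrogen would have to pass between two carbons and that the alkene would stay a spectator. The forecaster judged the products costly next to the reactant, since a conjugated amide would be given up for a small-ring ketone and a less stabilised amine. It reasoned that the barrier should exceed that energy cost and should carry the price of a four-membered transition ring as well. The forecaster concluded that so costly a step should have a product-like, late transition state. The new bond from N5 to C3 was therefore expected to be close to made, and the old bond from N5 to C7 was expected to be substantially stretched.

On to the calculation, geometry before energy. Around the four-membered ring the optimised saddle point has 2.25 Å for C2-C7 and 1.48 Å for C3-N5 and 2.36 Å for C2-C3 and 1.54 Å for C7-N5 at the transition state. For reference, C3-N5 ends up with a C3-N5 distance of 1.40 Å at the product end of the path. On that forming bond, the blind forecast of 1.85 Å for C3-N5 at the transition state is 0.37 Å longer than the calculated value. The amide bond starts from a C7-N5 distance of 1.37 Å at the reactant end of the path, and the saddle point shows a C7-N5 distance of 1.54 Å at the transition state. The forecast of 2.05 Å for C7-N5 is 0.51 Å longer than the calculated value.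

Next question: which motion carries the system over the top? The saddle point has a single imaginary frequency of 155i cm-1, and of the stretching of the four forming and breaking bonds in the imaginary mode, C2-C3 makes up 97%.

How far has each bond come? A convention to fix for these notes: bond orders are Wiberg bond orders in the IAO basis and charges are IAO charges, at B3LYP-D3(BJ)/def2-SVP. For the two breaking bonds, C2-C3 stands at 70% of its change in bond order at the transition state, while C7-N5 stands at 35% of its change in bond order. For the two forming bonds, C3-N5 stands at 80% of its change in bond order, and C2-C7 stands at 17% of its change in bond order. The spread among the four is summarised by a synchronicity of 0.67 at the transition state. Then on average the four forming and breaking bonds stand at 50% of their change in bond order at the transition state. As to where the saddle point lies along the path, the blind forecast that the transition state would be late does not hold: the saddle point is central.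

Charges, each atom beside its own reactant value. N5 goes from a charge of -0.48 e on N5 at the reactant end of the path to a charge of -0.22 e on N5 at the transition state. C2 goes from a charge of 0.06 e on C2 at the reactant end of the path to a charge of -0.14 e on C2 at the transition state.

Finally the energies. Convention again: what follows is electronic energy at ωB97M-V/def2-TZVP on geometries from B3LYP-D3(BJ)/def2-SVP in the gas phase wherever nothing else is named, with each barrier counted from the minimum at the reactant end of the path. Between the two ends, the computed path has a 50.7 kcal/mol reaction energy in electronic energy between the minima at the two ends of the path at ωB97M-V/def2-TZVP//B3LYP-D3(BJ)/def2-SVP in the gas phase. The climb to the saddle point comes out as a barrier in electronic energy above the minimum at the reactant end of the path at ωB97M-V/def2-TZVP//B3LYP-D3(BJ)/def2-SVP in the gas phase that comes to 98.9 kcal/mol. For the height, the blind forecast of 75.0 kcal/mol for the barrier in electronic energy above the minimum at the reactant end of the path at ωB97M-V/def2-TZVP//B3LYP-D3(BJ)/def2-SVP in the gas phase lies 23.9 kcal/mol under the calculated value.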